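Student: How far does the barrier of this step differ from one level of theory to another, when the structures stay the same?

Tutor: In `CC/[N:6]=[C:9](\C)[O:7][C:4](=O)COC>>CC[N:6]([C:9](C)=[O:7])[C:4](=O)COC`, the bond N6-C4 has to be made and the bond O7-C4 has to be broken. Read the drawing from left to right. On the left, C4 is the carbonyl carbon of the methoxyacetyl group and is bonded to O7; O7 is bonded to C9, which carries a methyl group and a double bond to N6, and N6 carries the ethyl group. On the right, C4 is bonded to N6, so N6 holds three carbons: the ethyl carbon, C4 and C9. C9-O7 rises to a double bond and C9-N6 drops to a single bond. As drawn, from left to right, this step is a Mumm rearrangement.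

The saddle point of this step and the minima on both sides were optimised at B3LYP-D3(BJ)/def2-SVP in the gas phase, and every other level is a single point on those geometries. How high is the barrier at the geometry's own level? What does each other level do to it? And how large is the reaction energy at each of them? One convention for all that comes: energies are given in electronic energy at B3LYP-D3(BJ)/def2-SVP in the gas phase and a barrier is counted from the reactant at its lowest located minimum, unless something else is named.

Take the shifts before the barriers. With B3LYP-D3(BJ)/def2-SVP as the reference, B3LYP/6-31G(d)//B3LYP-D3(BJ)/def2-SVP moves the barrier, counted from the reactant at its lowest located minimum, by no more than 0.2 kcal/mol, in electronic energy in the gas phase: the two values count as about the same. Stay with the def2-SVP geometry's basis set and change the functional, and with B3LYP-D3(BJ)/def2-SVP as the reference, PBE0-D3(BJ)/def2-SVP//B3LYP-D3(BJ)/def2-SVP gives a barrier, counted from the reactant at its lowest located minimum, that is 1.3 kcal/mol lower, in electronic energy in the gas phase. Keep that functional and change the basis set, and with B3LYP-D3(BJ)/def2-SVP as the reference, PBE0-D3(BJ)/def2-TZVP//B3LYP-D3(BJ)/def2-SVP gives a barrier, counted from the reactant at its lowest located minimum, that is 1.1 kcal/mol lower, in electronic energy in the gas phase. Change the functional on that basis set, and with B3LYP-D3(BJ)/def2-SVP as the reference, ωB97M-V/def2-TZVP//B3LYP-D3(BJ)/def2-SVP gives a barrier, counted from the reactant at its lowest located minimum, that is 1.2 kcal/mol higher, in electronic energy in the gas phase. The final level changes functional and basis set alike: with B3LYP-D3(BJ)/def2-SVP as the reference, ωB97X-D/def2-SVP//B3LYP-D3(BJ)/def2-SVP moves the barrier, counted from the reactant at its lowest located minimum, by no more than 0.6 kcal/mol, in electronic energy in the gas phase: the two values count as about the same.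

Now the barriers themselves, in that order of levels. Keeping the structures of the saddle point and of the minima on both sides as B3LYP-D3(BJ)/def2-SVP gave them, the barrier in electronic energy above the reactant at its lowest located minimum in the gas phase is 16.5 kcal/mol at B3LYP-D3(BJ)/def2-SVP, 16.7 kcal/mol at B3LYP/6-31G(d), 15.2 kcal/mol at PBE0-D3(BJ)/def2-SVP, 15.4 kcal/mol at PBE0-D3(BJ)/def2-TZVP, 17.7 kcal/mol at ωB97M-V/def2-TZVP and 17.1 kcal/mol at ωB97X-D/def2-SVP.

What lies between the two minima, the reactant and the product? The geometry's own level assigns the step a -18.9 kcal/mol reaction energy between the reactant and the product, each at its lowest located minimum, in electronic energy at B3LYP-D3(BJ)/def2-SVP in the gas phase. Beside it stands a -17.8 kcal/mol reaction energy between the reactant and the product, each at its lowest located minimum, in electronic energy at B3LYP/6-31G(d)//B3LYP-D3(BJ)/def2-SVP in the gas phase. The next entry is a -20.1 kcal/mol reaction energy between the reactant and the product, each at its lowest located minimum, in electronic energy at PBE0-D3(BJ)/def2-SVP//B3LYP-D3(BJ)/def2-SVP in the gas phase. Then comes a -18.5 kcal/mol reaction energy between the reactant and the product, each at its lowest located minimum, in electronic energy at PBE0-D3(BJ)/def2-TZVP//B3LYP-D3(BJ)/def2-SVP in the gas phase. The step also carries a -17.1 kcal/mol reaction energy between the reactant and the product, each at its lowest located minimum, in electronic energy at ωB97M-V/def2-TZVP//B3LYP-D3(BJ)/def2-SVP in the gas phase. The final entry is a -19.8 kcal/mol reaction energy between the reactant and the product, each at its lowest located minimum, in electronic energy at ωB97X-D/def2-SVP//B3LYP-D3(BJ)/def2-SVP in the gas phase.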